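Take the reactant end of the path, before any bond has started to change: a single six-membered ring, a cyclic ester, with nothing yet lost from it. The reaction as drawn is `C[C@@H:1]1[CH:8]=[C:5](c2ccccc2Cl)[CH2:3][C:4](=O)[O:7]1>>C/[CH:1]=[CH:8]\[C:5](c1ccccc1Cl)=[CH2:3].O=[C:4]=[O:7]`. The step drawn here, read from left to right, is a retro-hetero-Diels-Alder loss of carbon dioxide from a 3,6-dihydro-2-pyranone to a diene.

Going round the ring, one meets C1, C8, C5, C3, C4 and O7, and O7 is bonded to C1 again. C4 is the carbonyl carbon of the ester, with its doubly bonded oxygen outside the ring, and O7 is the ring oxygen of the ester linkage. C3 is a methylene group between that carbonyl carbon and C5. C5 and C8 share the one carbon-carbon double bond of the ring. C1 is the one stereocentre of the ring, and it carries a methyl group and one hydrogen. C8 carries one hydrogen. C5 carries a phenyl ring with a chlorine at an ortho position.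

Between the two ends of the step the ring is cut in two places. C3-C4 breaks, and C1-O7 breaks: one carbon-carbon bond and one carbon-oxygen bond. Every bond in the products joins atoms that are already bonded in the reactant. C4 and O7 stay bonded to one another and depart as one fragment. O7-C4 rises to a double bond. With the carbonyl oxygen already on C4, that fragment is carbon dioxide, `O=C=O`.

The four carbons C3, C5, C8 and C1 remain as one chain. C3-C5 rises to a double bond, C8-C1 rises to a double bond, and C5-C8 drops to a single bond. The chain is the diene `[CH2:3]=[C:5](/[CH:8]=[CH:1]\C)c1ccccc1Cl`, with a double bond at each end and a single bond in the middle. The groups of the reactant stay on their atoms. C3 is now a methylene end with two hydrogens, and C1 is the other end of the diene, still with its methyl group and its hydrogen, and no longer a stereocentre. The chlorophenyl group stands on C5, an inner carbon of the diene, and C8 keeps its hydrogen. As drawn, the methyl group and C5 stand cis across the double bond between C8 and C1. The reactant and both products are neutral, and the step takes one molecule to two.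

How far a bond has come means the share that it has made of its change in Wiberg bond order between the path's two ends; energies are electronic, at B3LYP-D3(BJ)/def2-SVP, in the gas phase, counted from the minimum at the reactant end of the path. The step has a barrier of 39.7 kcal/mol and a reaction energy of +1.5 kcal/mol. The saddle point has C3-C4 at 1.72 Å (bond order 0.67) and C1-O7 at 2.29 Å (bond order 0.22). At the saddle point the two breaking bonds have come 53% of their way on the mean; its class, 409 steps computed alike, has a median of 53%, with eight of ten from 50% to 56%: this step lies inside that span. Halved at the median of their reaction energies, -0.4 kcal/mol, these steps show a median of 53% at the saddle points of the half with the lower reaction energies and of 54% in the other half: within a point of each other: in this class the two halves do not part; this step is of the half with the higher reaction energies. Beside two other classes computed alike, from the most downhill on, each with its median reaction energy and the median of how far the bonds have come at its saddle points: 233 steps of the kind a 1,3-dipolar cycloaddition of a diazo compound to an alkyne: -44.0 kcal/mol, 27%; 97 steps of the kind a transfer of two hydrogens from an amine borane to a carbonyl group: -15.3 kcal/mol, 38%; this step's own class, 409 steps: -0.4 kcal/mol, 53%. Of every 100 steps of this step's class 0 have the bond in C3-C4's place further along at the saddle point, 100 the one in C1-O7's place, and in 0 the two are level or no call can be made; in this step C1-O7 is the further along. A next step of this step's class has 3 points to allow for around the class's median: eight of ten or more of its steps keep within that. With the geometries unchanged, a better level, ωB97M-V/def2-TZVP, gives this step a barrier of 46.7 kcal/mol.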